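What do the drawn structures say before any number is asked for? One reactant, `C[N:6]=[O:8]`, is a nitroso group whose nitrogen N6 bears a methyl group and is doubly bonded to O8. The other, `C/C=C(/C)[NH2:5]`, has an amino nitrogen N5 that bears H5 and sits on a carbon of a carbon-carbon double bond, with a methyl group on that same carbon. The product is one molecule, `C/C=C(/C)[NH:5][N:6](C)[OH:8]`. Setting the two sides next to each other, N6-N5 forms, O8-H5 forms, and N5-H5 breaks. N6-O8 drops to a single bond. The reacting atoms N5, N6, O8 and H5 close a ring of four atoms at the transition state.

What would one guess from this alone? The forecaster reasoned that a hydrogen handed over inside so small a ring, with no helper molecule, should be costly. It thought the nitroso nitrogen a good electrophile and the nitrogen-oxygen pi bond weak, and it expected both to ease the cost. The forecaster argued that the lone pair on N5 is shared with the neighbouring double bond, which should blunt the amine. For the geometry, the forecaster assumed that O8 must take on negative charge before it could accept H5. It therefore expected N6-N5 to be further along than N5-H5 at the saddle point, with a short nitrogen-nitrogen distance and a stretched bond from N5 to H5.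

Bond orders (Wiberg, IAO basis) and IAO charges are ours, at B3LYP-D3(BJ)/def2-SVP on the geometries of the RGD1 data set. The saddle point and the energies are that set's own: electronic energies at B3LYP-D3/TZVP in the gas phase, each side as the set optimised it, each molecule on its own. The set assigned the saddle point to this reaction with a trained classifier, and it reports no path followed from it at a DFT level.

How long are the three bonds at the saddle point? The optimised structure has N6-N5 at 1.57 Å and O8-H5 at 1.45 Å and N5-H5 at 1.16 Å at the transition state. On the nitrogen-nitrogen distance, the forecast of 1.60 Å for N6-N5 is 0.03 Å longer than the calculated value and counts as a hit. The forecast of 1.25 Å for N5-H5 is 0.09 Å longer than the calculated value and counts as a hit.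

Lengths alone do not say how far a bond has changed, so what do the bond orders add? The analysis assigns a bond order of 0.86 for N6-N5 and a bond order of 0.59 for N5-H5. Concerning these two changing bonds, the forecast that N6-N5 would be further along than N5-H5 at the transition state holds: at the transition state, N5-H5 is less advanced than N6-N5; by the shares of their change, 83% for N6-N5 and 36% for N5-H5. For the bond to oxygen, O8-H5 has made 34% of its change in bond order. Where does that place the saddle point as a whole? On average the three forming and breaking bonds stand at 51% of their change in bond order, and this is a central transition state.

How high is the climb? In the calculation there is a barrier above the separate reactants that comes to 39.8 kcal/mol. As for the height, the blind forecast of 31.0 kcal/mol for the barrier lies 8.8 kcal/mol under the calculated value.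

How do the two sides compare? The product side stands at a reaction energy of -6.1 kcal/mol. For the way back, the same energies give a reverse barrier above the product that comes to 45.9 kcal/mol.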